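Five atoms make up the ring in which the bonds change at the saddle point of this step: `C[C:3](C)=[S+:5][O-:7].Fc1cc(F)cc([C:6]#[CH:8])c1>>C[C:3]1(C)[S:5][O:7][C:6](c2cc(F)cc(F)c2)=[CH:8]1`. In the molecule on the left, C3 carries two methyl groups and a double bond to S5, and S5 carries O7. S5 has the formal plus charge and O7 the formal minus charge. In the other molecule, C6 and C8 share a triple bond, with the difluorophenyl group on C6 and a hydrogen on C8. Reading the two sides as a synthetic chemist reads any scheme, I see two new bonds: C3-C8 forms at one end and O7-C6 forms at the other. C3-S5 drops to a single bond, and C8-C6 is a double bond in the product. The step drawn here, read from left to right, is a 1,3-dipolar cycloaddition of a sulfine (a thiocarbonyl oxide) to an alkyne.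

The saddle point and the minima on both sides were optimised at B3LYP-D3(BJ)/def2-SVP, and every other level named here is a single point on those structures. Two practical questions are open. How high is the barrier, and how far does that number differ from level to level? Unless something else is named, an energy here is an electronic energy at B3LYP-D3(BJ)/def2-SVP in the gas phase, and a barrier is counted from the separated molecules. For this step the calculation arrives at a barrier in electronic energy above the separated molecules at B3LYP-D3(BJ)/def2-SVP in the gas phase that comes to 12.9 kcal/mol. The first single point brings a barrier in electronic energy above the separated molecules at M06-2X/6-31G(d)//B3LYP-D3(BJ)/def2-SVP in the gas phase that comes to 17.1 kcal/mol. Next comes a barrier in electronic energy above the separated molecules at PBE0-D3(BJ)/def2-TZVP//B3LYP-D3(BJ)/def2-SVP in the gas phase that comes to 18.6 kcal/mol. The third single point delivers a barrier in electronic energy above the separated molecules at ωB97X-D/def2-SVP//B3LYP-D3(BJ)/def2-SVP in the gas phase that comes to 18.5 kcal/mol. The last of them yields a barrier in electronic energy above the separated molecules at ωB97X-D/def2-TZVP//B3LYP-D3(BJ)/def2-SVP in the gas phase that comes to 25.2 kcal/mol.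

What energy separates the two sides of the scheme? The optimised structures have a reaction energy of -60.4 kcal/mol in electronic energy between the separate, relaxed molecules of the two sides at B3LYP-D3(BJ)/def2-SVP in the gas phase. In the same order, the single points give a reaction energy of -64.6 kcal/mol in electronic energy between the separate, relaxed molecules of the two sides at M06-2X/6-31G(d)//B3LYP-D3(BJ)/def2-SVP in the gas phase, then a reaction energy of -50.2 kcal/mol in electronic energy between the separate, relaxed molecules of the two sides at PBE0-D3(BJ)/def2-TZVP//B3LYP-D3(BJ)/def2-SVP in the gas phase. After those stands a reaction energy of -64.7 kcal/mol in electronic energy between the separate, relaxed molecules of the two sides at ωB97X-D/def2-SVP//B3LYP-D3(BJ)/def2-SVP in the gas phase, and the list closes with a reaction energy of -46.4 kcal/mol in electronic energy between the separate, relaxed molecules of the two sides at ωB97X-D/def2-TZVP//B3LYP-D3(BJ)/def2-SVP in the gas phase.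

Back to the barrier, and to how much each single point shifts it from the number at the level of the optimisation. In electronic energy in the gas phase, the change from B3LYP-D3(BJ)/def2-SVP to M06-2X/6-31G(d)//B3LYP-D3(BJ)/def2-SVP raises the barrier, counted from the separated molecules, by 4.2 kcal/mol. For the second single point, in electronic energy in the gas phase, the change from B3LYP-D3(BJ)/def2-SVP to PBE0-D3(BJ)/def2-TZVP//B3LYP-D3(BJ)/def2-SVP raises the barrier, counted from the separated molecules, by 5.7 kcal/mol. Turning to the third, in electronic energy in the gas phase, the change from B3LYP-D3(BJ)/def2-SVP to ωB97X-D/def2-SVP//B3LYP-D3(BJ)/def2-SVP raises the barrier, counted from the separated molecules, by 5.6 kcal/mol. And for the last, in electronic energy in the gas phase, the change from B3LYP-D3(BJ)/def2-SVP to ωB97X-D/def2-TZVP//B3LYP-D3(BJ)/def2-SVP raises the barrier, counted from the separated molecules, by 12.3 kcal/mol.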